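The reaction as drawn is `O=[C:1]=[C:7](F)F.c1coc([C:9]#[CH:5])c1>>O=[C:1]1[C:7](F)(F)[CH:5]=[C:9]1c1ccco1`. Two fluorine atoms sit on C7, and C1, its neighbour, carries the oxygen, so C1 stands between two double bonds. On the alkyne, C9 carries the furan ring directly and C5 carries a hydrogen. The new bonds are C7-C5 and C1-C9. C7-C1 drops to a single bond, and C9-C5 drops to a double bond. The fluorine atoms stay on their carbon, and the furan ring stays on its own. The product holds a four-membered ring. As drawn, from left to right, this step is a [2+2] cycloaddition of a ketene with an alkyne to a cyclobutenone.

How high is the barrier of this step? In which kind of energy is it to be quoted, and from which starting point? All the numbers below belong to one and the same saddle point, and the differences between them lie in the way of counting. What follows is electronic energy at ωB97M-V/def2-TZVP on geometries from B3LYP-D3(BJ)/def2-SVP in the gas phase, with each barrier counted from the separated molecules, wherever nothing else is named. On that footing the step has a barrier that comes to 10.5 kcal/mol above the separated molecules, in electronic energy at ωB97M-V/def2-TZVP//B3LYP-D3(BJ)/def2-SVP in the gas phase.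

What happens as the vibrations enter the count? Next in line comes a barrier that comes to 10.8 kcal/mol above the separated molecules, in electronic energy with zero-point energy at ωB97M-V/def2-TZVP//B3LYP-D3(BJ)/def2-SVP in the gas phase. The enthalpy entry is a barrier that comes to 10.5 kcal/mol above the separated molecules, in enthalpy at ωB97M-V/def2-TZVP//B3LYP-D3(BJ)/def2-SVP in the gas phase. The free energy of activation is the gap in free energy between the transition state and its starting point, the quantity that enters the rate constant. The harmonic treatment gives a barrier that comes to 22.4 kcal/mol above the separated molecules, in free energy (harmonic, 1 atm) at ωB97M-V/def2-TZVP//B3LYP-D3(BJ)/def2-SVP in the gas phase. The treatment of the low modes then gives a barrier that comes to 23.5 kcal/mol above the separated molecules, in free energy (low modes after Grimme, 1 atm) at ωB97M-V/def2-TZVP//B3LYP-D3(BJ)/def2-SVP in the gas phase. What does the standard state do to these two? The harmonic entry becomes a barrier that comes to 20.5 kcal/mol above the separated molecules, in free energy (harmonic, 1 M) at ωB97M-V/def2-TZVP//B3LYP-D3(BJ)/def2-SVP in the gas phase. Its counterpart is a barrier that comes to 21.7 kcal/mol above the separated molecules, in free energy (low modes after Grimme, 1 M) at ωB97M-V/def2-TZVP//B3LYP-D3(BJ)/def2-SVP in the gas phase.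

Every count so far began at the separated molecules. The two partners also form a complex, and that complex offers a starting point of its own. Counted from there, the step has a barrier that comes to 13.9 kcal/mol above the complex of the two partners, in electronic energy at ωB97M-V/def2-TZVP//B3LYP-D3(BJ)/def2-SVP in the gas phase. The same zero yields a barrier that comes to 15.8 kcal/mol above the complex of the two partners, in free energy (low modes after Grimme, 1 atm) at ωB97M-V/def2-TZVP//B3LYP-D3(BJ)/def2-SVP in the gas phase. How far apart do the two zeros lie? Counted from the complex of the two partners the barrier in electronic energy at B3LYP-D3(BJ)/def2-SVP in the gas phase is 5.3 kcal/mol higher than counted from the separated molecules. One caution: in a basis of this size each partner borrows the other's basis functions once the two are close, which lowers the complex and the transition state by a few kcal/mol against the separated molecules (basis-set superposition).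

Where does the step lead? The path ends in a -68.8 kcal/mol reaction energy between the minima at the two ends of the path, in electronic energy at B3LYP-D3(BJ)/def2-SVP in the gas phase. The step shows a -70.2 kcal/mol reaction energy between the minima at the two ends of the path, in electronic energy at ωB97M-V/def2-TZVP//B3LYP-D3(BJ)/def2-SVP in the gas phase.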